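`CC(C)[C:5](O)C[C@H]1C(=O)/C(=C(\O)[C@H]2[C@@H]3CCCC[C@H]3C=C[C@H]2C)C(=O)N1C.COC(=O)[CH:9]=[CH2:6]`

The bonds to be made and changed are C5-C6 and C6-C9 in `CC(C)[C:5](O)C[C@H]1C(=O)/C(=C(\O)[C@H]2[C@@H]3CCCC[C@H]3C=C[C@H]2C)C(=O)N1C.COC(=O)[CH:9]=[CH2:6]>>COC(=O)[CH:9][CH2:6][C@@:5](O)(C[C@H]1C(=O)/C(=C(\O)[C@H]2[C@@H]3CCCC[C@H]3C=C[C@H]2C)C(=O)N1C)C(C)C`. C5-C6 forms as the one new bond, C6-C9 turns into a single bond, and no bond breaks as drawn. In kind, the step is an addition of a carbon radical to an alkene that bears an acceptor group. In the substrate, C5 is the radical carbon; it carries a hydroxyl group, an isopropyl group and a methylene group that joins it to the five-membered ring containing the nitrogen. The two alkene carbons of the methyl acrylate differ: C6 is a bare methylene end, whereas C9 carries one hydrogen and the ester group. The new bond therefore joins C5 to the methylene end, and the product is drawn with its radical centre on C9, next to the ester group. How close do C5 and C6 come at the saddle point, and how long is the alkene bond there? The calculation places the two partners at a C5-C6 distance of 2.31 Å at the saddle and a C6-C9 distance of 1.36 Å at the saddle point. For comparison, the alkene bond enters with a C6-C9 length of 1.32 Å at the reactant end. Two single bonds remain, with C5-C6 measuring 1.56 Å at the product end of the path and a C6-C9 distance of 1.48 Å at the path's end. How high is the climb, and what is the energy of the whole step? Here, barriers start from the complex of both partners, as gas-phase free energy (298 K, 1 atm, Grimme's treatment of low modes). The neural network potential OrbMol v2 yielded both energies and geometries. The step has a barrier of 6.7 kcal/mol. It closes with a -15.3 kcal/mol reaction energy, from the first minimum to the last. Just one starting arrangement and conformer of the partners was followed. The potential aims to copy ωB97M-V with def2-TZVPD. A hydrogen bond that is not drawn joins a hydroxyl hydrogen of the substrate to a carbonyl oxygen of the methyl acrylate at the saddle point.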